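In `[CH:5]1=[CH:9][CH2:3][CH2:2]1>>[CH:5]([CH:9]=[CH2:3])=[CH2:2]`, each of the four carbons of the reactant carries hydrogen alone: one hydrogen on C5, one on C9, two on C3 and two on C2. As drawn, from left to right, this step is an electrocyclic ring opening of a cyclobutene.

The reactant, `[CH:5]1=[CH:9][CH2:3][CH2:2]1`, is a ring of four carbons, and its six hydrogens are all that lies outside that ring. Every ring atom is a reacting atom. No substituent stands on these atoms or next to them, and the drawn structures hold no heteroatom and no formal charge. Read around the ring, the atoms run C5, C9, C3, C2 and back to C5. C5 and C9 are the two alkene carbons, joined by the one double bond of the ring. C3 and C2 are the two methylene carbons, and the single bond between them is the ring bond that touches neither alkene carbon. The two remaining ring bonds are single bonds, C9-C3 and C5-C2, and each ties a methylene carbon to an alkene carbon.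

All four ring bonds change in this one step. C3-C2 breaks, and the ring opens there. C9-C3 rises to a double bond. C5-C2 rises to a double bond. C9-C5 drops to a single bond. No bond joins a pair of atoms that was unbonded in the reactant, and no bond to hydrogen is among the changes. In the product, `[CH2:2]=[CH:5][CH:9]=[CH2:3]`, the four carbons form an open chain with two double bonds: C3 and C2 are now its methylene ends, each bearing two hydrogens, and C5 and C9 are its two inner carbons, each bearing one.

Both barriers count from the reactant at its lowest located minimum, at B3LYP-D3(BJ)/def2-SVP, with geometries and harmonic frequencies of that level, as an ideal gas at 298.15 K and 1 atm; in this class one molecule passes through the saddle point. From electronic to Gibbs free energy a barrier adds three changes: zero-point energy, thermal enthalpy, and entropy times minus the temperature. A correction of -1.8 kcal/mol leads from 35.2 kcal/mol in electronic energy to 33.4 kcal/mol in free energy. Four in five of 208 counted reactions of the class show a correction from -2.5 kcal/mol to -1.3 kcal/mol, median -1.8 kcal/mol; here it lies inside that range. For a further reaction of the class: its electronic barrier less 1.8 kcal/mol, margin 0.7 kcal/mol: enough in at least four of five counted reactions. 35.2 kcal/mol less 1.8 kcal/mol leaves 33.4 kcal/mol; computed: 33.4 kcal/mol; the gap, 0.0 kcal/mol, lies inside the margin.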